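What do the bonds do in `C[B:9](C)[CH2:3][C:7](c1ccc(C#N)cc1)=[O:2]>>C[B:9](C)[O:2][C:7](c1ccc(C#N)cc1)=[CH2:3]`?

B9-O2 is the new bond on the product side, and B9-C3 is the bond that is gone from it. The step drawn here, read from left to right, is a 1,3-shift of boron from carbon to oxygen in an alpha-boryl ketone.

Start on the left with the ketone `C[B:9](C)[CH2:3][C:7](=[O:2])c1ccc(C#N)cc1`. C7 is the carbonyl carbon: it has a double bond to O2, a single bond to C3 and a single bond to a benzene ring. That ring carries a cyano group para to C7. C3 is a methylene carbon with two hydrogens, and it stands between C7 and B9. B9 has three carbon neighbours, C3 and two methyl groups, and O2 has C7 as its one neighbour.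

On the right stands the boron enolate `[CH2:3]=[C:7]([O:2][B:9](C)C)c1ccc(C#N)cc1`. O2 now has two neighbours, C7 and B9, and C7-O2 drops to a single bond. C3-C7 rises to a double bond. C3 is now a methylene end, bonded to C7 and its two hydrogens. C7 carries O2, C3 and the benzene ring. B9 has O2 and two methyl groups as its three neighbours.

Electronic energies in the gas phase are used throughout; both levels are run on one set of geometries, from B3LYP-D3(BJ)/def2-SVP; a reaction energy is the difference between the reactant and the product, each at its lowest located minimum. The reaction energy of this step is -19.2 kcal/mol at M06-2X/def2-TZVP, -16.4 kcal/mol at ωB97M-V/def2-TZVP, a shift of +2.8 kcal/mol. Among the 68 steps counted for this class, the median shift is +2.8 kcal/mol, with eight of ten between +2.5 kcal/mol and +3.6 kcal/mol; among those counted, this step lies inside that span. For a further step in this class, add 2.8 kcal/mol to the value at M06-2X/def2-TZVP, and the result estimates its reaction energy at ωB97M-V/def2-TZVP, with a margin of 0.8 kcal/mol (how far the span above reaches from its median); such a margin covers the move from one level to the other and says nothing of the error left at the second. On this step -19.2 kcal/mol plus 2.8 kcal/mol gives -16.4 kcal/mol, which is the value computed at ωB97M-V/def2-TZVP to the tenth.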